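In `CN1[CH2:1][CH:8]=[C:4](C(C)(C)C)[CH2:3]1>>Cn1[cH:1][cH:8][c:4](C(C)(C)C)[cH:3]1.[H][H]`, the bond H1-H3 has to be made, and the bonds H1-C1 and C3-H3 have to be broken. The step drawn here, read from left to right, is a loss of dihydrogen from a five-membered ring (a 1,4-elimination across the ring).

What is the molecule on the left? It is `CN1[CH2:1][CH:8]=[C:4](C(C)(C)C)[CH2:3]1`, a neutral ring of five atoms, one nitrogen and four carbons. Starting from the nitrogen, the ring runs through C1, C8, C4 and C3 and back to the nitrogen. The nitrogen carries a methyl group and is bonded to both C1 and C3.

What sits at the two carbons that give up hydrogen? C1 is a methylene carbon: it carries H1 and a second hydrogen, and its remaining two bonds go to the nitrogen and to C8. C3 is a methylene carbon as well: it carries H3 and a second hydrogen, and its remaining two bonds go to the nitrogen and to C4.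

What lies between these two carbons? The ring's one double bond joins C8 and C4. C8 carries one hydrogen. C4 carries a tert-butyl group, the one substituent on a ring carbon.

What is new on the right? C1-C8 rises to a double bond, C4-C3 rises to a double bond, and C8-C4 drops to a single bond. C1 and C3 now bear one hydrogen each, and the ring `Cn1[cH:1][cH:8][c:4](C(C)(C)C)[cH:3]1` is a pyrrole with its methyl group on nitrogen and its tert-butyl group on C4. H1 and H3 leave as a molecule of dihydrogen, `[H][H]`.

The geometries come from B3LYP-D3(BJ)/def2-SVP; the barriers, electronic energies in the gas phase, count from the reactant at its lowest located minimum. At B3LYP-D3(BJ)/def2-SVP this step's barrier is 45.6 kcal/mol, at B3LYP-D3(BJ)/def2-TZVP 46.4 kcal/mol: a move by +0.8 kcal/mol. For that change the class's median is +0.9 kcal/mol over 149 steps computed alike; eight of ten lie between +0.3 kcal/mol and +1.7 kcal/mol; this step lies inside that span. A next step of this class computed alike: its barrier at B3LYP-D3(BJ)/def2-SVP plus the class's median, give or take 0.8 kcal/mol, is what to expect at B3LYP-D3(BJ)/def2-TZVP: it held in eight of ten or more of these steps. For this step the sum is 46.5 kcal/mol and the barrier at B3LYP-D3(BJ)/def2-TZVP 46.4 kcal/mol: 0.1 kcal/mol apart, within the allowance.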